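Look at the two molecules as drawn before you ask for any energy. The first, `[CH:4]#[N+:5][CH2-:2]`, is a chain of three heavy atoms, where C4 carries one hydrogen, N5 carries the formal positive charge, and C2 is a methylene end with the formal negative charge. The second, `C/[CH:9]=[CH:6]/B(OC)OC`, is an alkene with a dimethoxyboryl group on C6 and a methyl group on C9, placed trans to each other. What has to happen? C4-C9 forms and C2-C6 forms, so a ring closes, and you get `COB(OC)[C@@H]1CN=C[C@H]1C`. That ring has five members.

How high would you put the climb from the drawings alone? The forecaster reasoned that this kind of dipole sits high in energy and needs little bending to react. It thought that the two substituents on the alkene would get in the way of the forming bonds somewhat, so the forecaster expected a low climb, set a little above that of an unsubstituted alkene. For the reaction energy, the forecaster argued that two pi bonds become two sigma bonds and that a high-energy dipole is quenched, so a strongly negative value was expected.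

Now you need a convention: unless something else is named, an energy here is an electronic energy at ωB97M-V/def2-TZVP on geometries from B3LYP-D3(BJ)/def2-SVP in the gas phase, and a barrier is counted from the separated molecules. For this saddle point the calculation gives a 3.7 kcal/mol barrier in electronic energy above the separated molecules at ωB97M-V/def2-TZVP//B3LYP-D3(BJ)/def2-SVP in the gas phase. On the height of the climb, the blind forecast of 9.0 kcal/mol for the barrier in electronic energy above the separated molecules at ωB97M-V/def2-TZVP//B3LYP-D3(BJ)/def2-SVP in the gas phase lies 5.3 kcal/mol over the calculated value. The two sides of the equation are linked by a reaction energy in electronic energy between the separate, relaxed molecules of the two sides at ωB97M-V/def2-TZVP//B3LYP-D3(BJ)/def2-SVP in the gas phase that comes to -73.0 kcal/mol. The blind forecast of -58.0 kcal/mol for the reaction energy in electronic energy between the separate, relaxed molecules of the two sides at ωB97M-V/def2-TZVP//B3LYP-D3(BJ)/def2-SVP in the gas phase lies 15.0 kcal/mol over the calculated value.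

Is that the one number you can quote for the climb? Change the starting point. The two partners form a complex on their way in, and from it you find a 7.7 kcal/mol barrier in electronic energy above the complex of the two partners at ωB97M-V/def2-TZVP//B3LYP-D3(BJ)/def2-SVP in the gas phase.

What do other levels make of the same geometries? Set side by side, with the saddle point and the minima on both sides kept as optimised at B3LYP-D3(BJ)/def2-SVP, the barrier in electronic energy above the separated molecules in the gas phase comes to 1.1 kcal/mol at B3LYP-D3(BJ)/def2-SVP, 1.5 kcal/mol at M06-2X/6-31G(d), 3.9 kcal/mol at M06-2X/def2-TZVP and 3.7 kcal/mol at ωB97M-V/def2-TZVP. Measured against the geometry's own level, set against B3LYP-D3(BJ)/def2-SVP, M06-2X/6-31G(d)//B3LYP-D3(BJ)/def2-SVP moves the barrier, counted from the separated molecules, by 0.3 kcal/mol, which counts as about the same, both in electronic energy in the gas phase. With the other basis, set against B3LYP-D3(BJ)/def2-SVP, M06-2X/def2-TZVP//B3LYP-D3(BJ)/def2-SVP raises the barrier, counted from the separated molecules, by 2.7 kcal/mol, both in electronic energy in the gas phase.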